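`O=C1CC[N+:8](=[CH2:1])[N-:2]1.CCC[CH:9]=[CH2:7]>>CCC[C@H:9]1[CH2:1][N:8]2CCC(=O)[N:2]2[CH2:7]1`

`O=C1CC[N+:8](=[CH2:1])[N-:2]1.CC(=O)N(C)[CH:9]=[CH2:7]>>CC(=O)N(C)[C@@H:9]1[CH2:1][N:8]2CCC(=O)[N:2]2[CH2:7]1`

Read from left to right, both reactions drawn here are of one class: each is a 1,3-dipolar cycloaddition of an azomethine imine to an alkene.

Only one thing differs between the two drawings: the group on C9, propyl in the propyl member and, in the acetyl(methyl)amino member, a nitrogen carrying a methyl and an acetyl group, tied straight to C9. Everything else is shared. The dipole is the same molecule both times: a five-membered ring holding a carbonyl group, two methylene carbons and two adjacent nitrogens, with a formal positive charge on one nitrogen and a formal negative charge on the other. N8 is the positive central atom, double-bonded to the outer methylene C1; N2 is the negative end, bonded to the carbonyl carbon. The alkene is terminal: C7 is its methylene end, C9 its substituted end. Both reactions make the same two bonds: C1-C9 forms and N2-C7 forms. Nothing breaks outright, but C1-N8 drops to a single bond, and C9-C7 drops to a single bond. The changed group sits directly on an atom that takes a new bond. Each product is neutral: two five-membered rings sharing both nitrogens, with the carbonyl group kept. The propyl or acetyl(methyl)amino group stays on a ring carbon, C9, drawn with one configuration.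

A gap is called only where it is larger than 1.0 kcal/mol; the two barriers have the same kind of zero: the separated molecules; the barriers are given in electronic energy, in the gas phase; each structure is the one optimised at B3LYP-D3(BJ)/def2-SVP, whatever the level of its energy.

The barriers at M06-2X/def2-TZVP are 12.9 kcal/mol for the propyl member and 15.2 kcal/mol for the acetyl(methyl)amino member; between the two lies a gap of 2.3 kcal/mol, the propyl member being the lower.

For the propyl member the barrier at ωB97M-V/def2-TZVP is 11.9 kcal/mol, for the acetyl(methyl)amino member it is 13.8 kcal/mol: the two lie 1.9 kcal/mol apart, and the propyl member has the lower barrier.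

The change from M06-2X/def2-TZVP to ωB97M-V/def2-TZVP moves the propyl member's barrier by -1.0 kcal/mol and the acetyl(methyl)amino member's by -1.4 kcal/mol; the gap, the acetyl(methyl)amino member's barrier less the propyl member's, goes from +2.3 kcal/mol to +1.9 kcal/mol: a move of 0.4 kcal/mol.

For the 242 pairs counted in this class, which 267 reactions make up, the same change of level moves a barrier by 0.7 kcal/mol in the median and a pair's gap by 0.2 kcal/mol, sizes without sign; eight of ten gaps move by 0.4 kcal/mol or less; the order that is called at M06-2X/def2-TZVP, in 189 pairs, stands at ωB97M-V/def2-TZVP in 182, is turned round in none and is too close to call in 7; this pair is one of those counted.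

Turning to a further pair of the class, what the gap is at M06-2X/def2-TZVP serves as the estimate at ωB97M-V/def2-TZVP, and eight of ten stay within 0.4 kcal/mol of that; a barrier by itself moves by 0.7 kcal/mol in the median, at least twice as far as a gap (0.2 kcal/mol); these numbers leave aside how near either level comes to the truth.

This pair's gap moves by 0.4 kcal/mol, within the allowance of 0.4 kcal/mol; and the order stands: the lower barrier is the propyl member's at M06-2X/def2-TZVP and at ωB97M-V/def2-TZVP.

How often such an estimate holds was counted on some computed cases of the class; for further cases it may hold less often.

The members are compared by their endo transition states, and the exo ones are left out.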